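Notes to self on the boat path of this rearrangement. Start from the drawing, `CC(C)[C:2]([CH2:9][O:3][CH:4]=[CH2:7])=[CH2:6]>>CC(C)[C:2](=[CH2:9])[CH2:6][CH2:7][CH:4]=[O:3]`. The reactant `[CH2:7]=[CH:4][O:3][CH2:9][C:2](=[CH2:6])C(C)C` has an oxygen, O3, with a vinyl group on one side (C4 and the terminal methylene C7) and a methylene, C9, on the other. C9 hangs on C2, and C2 carries both the terminal methylene C6 and an isopropyl group. The isopropyl group is the only substituent next to the reacting atoms; C4, C6, C7 and C9 bear only hydrogens. In the product `[CH2:9]=[C:2]([CH2:6][CH2:7][CH:4]=[O:3])C(C)C` the oxygen sits in an aldehyde and the isopropyl group is still on C2.

Bond bookkeeping from the drawing: C7-C6 forms and O3-C9 breaks. C4-O3 rises to a double bond, and so does C9-C2. C7-C4 drops to a single bond, likewise C2-C6. The reacting atoms C6, C2, C9, O3, C4 and C7 make a ring of six atoms at the transition state, and the shape treated here is the boat.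

What would one guess from the structures alone? The forecaster reasoned that an isopropyl group on the middle carbon of the allyl part should do little to the charge distribution. It expected the boat shape to cost something on top of the parent rearrangement, and it expected the isopropyl group to add a little to that. On timing, the forecaster argued that the bond to oxygen should be the weaker of the two and should loosen while the new carbon-carbon contact is still long. The forecaster thought that trading an enol ether for a carbonyl would release energy, and it concluded that the transition state should therefore be early. It pictured one saddle with nothing in between, so the bond changes should come in a single stage.

Conventions before any number: the level is B3LYP-D3(BJ)/def2-SVP in the gas phase and the energies are given in electronic energy, unless something else is named; a barrier is counted from the minimum at the reactant end of the path. Also, by bond order is meant the Wiberg bond order in the IAO basis, by charge the IAO charge.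

Now walk the path from the reactant end. The thing to look at near the start of the stretch is the gap between the two methylene ends and the state of the ether link: at 4% of the stretch of the path in which the bonds change the electronic energy at B3LYP-D3(BJ)/def2-SVP in the gas phase is 18.2 kcal/mol above the minimum at the reactant end of the path, with C7-C6 at 2.73 Å (bond order 0.04), O3-C9 at 1.50 Å (0.86).

Where does the saddle sit? In the calculation the transition state lies at 41% of the stretch of the path in which the bonds change. On its position, the blind forecast that the transition state would be early does not hold: judged by how far the bond changes have come, the transition state is central. The climb to it comes out as a barrier of 32.1 kcal/mol in electronic energy above the minimum at the reactant end of the path at B3LYP-D3(BJ)/def2-SVP in the gas phase. A single-point energy on the same geometry gives a barrier of 37.8 kcal/mol in electronic energy above the minimum at the reactant end of the path at ωB97M-V/def2-TZVP//B3LYP-D3(BJ)/def2-SVP in the gas phase. As to the height, the blind forecast of 33.0 kcal/mol for the barrier in electronic energy above the minimum at the reactant end of the path at B3LYP-D3(BJ)/def2-SVP in the gas phase came out 0.9 kcal/mol too high, which counts as a hit.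

Which of the two sigma bonds is further on at the top? There, at the transition state, O3-C9 is further along than C7-C6. The midpoints of the two changes are worth writing down as well: O3-C9 reaches half of its change at 37% of the stretch of the path in which the bonds change, and C7-C6 reaches half of its change at 57% of that stretch. The blind forecast that O3-C9 would change before C7-C6 along the path holds: along the path O3-C9 changes before C7-C6.

Past the saddle, check the same two distances again on the product side: at 74% of the stretch of the path in which the bonds change the electronic energy at B3LYP-D3(BJ)/def2-SVP in the gas phase is 20.0 kcal/mol above the minimum at the reactant end of the path, with C7-C6 at 2.03 Å (bond order 0.71), O3-C9 at 2.26 Å (0.10).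

Last question for these notes: does the path have any division into separate phases? The blind forecast that the path would run in one stage holds: along the path the bonds change in one stage.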